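In `COC(=O)[C:1]#[N+:4][S-:8]` the carbon C1 bears a methyl ester group and is drawn with a triple bond to N4; N4 carries a formal positive charge, and S8, the terminal atom of the chain, carries a formal negative charge. In `CC(C)C(=O)[CH:5]=[CH2:6]` the alkene carbon C5 bears the carbonyl group of an isopropyl ketone, while its neighbour C6 is a methylene end with hydrogens as its only substituents. A carbonyl carbon is directly attached to each of C1 and C5, and neither S8 nor C6 has such a neighbour. The change as a whole is `COC(=O)[C:1]#[N+:4][S-:8].CC(C)C(=O)[CH:5]=[CH2:6]>>COC(=O)[C:1]1=[N:4][S:8][CH2:6][C@H:5]1C(=O)C(C)C`.

The step drawn here, read from left to right, is a 1,3-dipolar cycloaddition of a nitrile sulfide to an alkene.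

The product carries a five-membered ring made of three carbons, one nitrogen and one sulfur. Its members run in the order C1, N4, S8, C6, C5. Two new bonds form, C1-C5 and S8-C6. C5-C6 drops to a single bond. C1-N4 is drawn as a triple bond on the left and as a double bond on the right. The ester group stays on C1 and the ketone group stays on C5, which is drawn as a stereocentre in the product; N4 and S8 carry no formal charge there.

The charges are IAO charges and the bond orders are of Wiberg's kind, in the IAO basis. What is open can be put as questions. How high is the barrier? Where on the path does the transition state lie? In how many stages does the path run, and where along it is each new bond half changed?

Unless something else is named, an energy here is an electronic energy at B3LYP-D3(BJ)/def2-SVP in the gas phase, and a barrier is counted from the complex of the two partners. The atoms to look at along the path are the pairs C1 and C5, S8 and C6, with the distance and bond order of each pair and the energy of the whole system beside them. For these pairs, 25% into the stretch of the path in which the bonds change, the electronic energy at B3LYP-D3(BJ)/def2-SVP in the gas phase stands at 5.6 kcal/mol above the complex of the two partners; C1-C5 is 2.54 Å long (bond order 0.11), S8-C6 is 2.78 Å long (0.16).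

The next place to look at is the top of the energy profile. The transition state lies at 40% of the stretch of the path in which the bonds change. Judged by how far the bond changes have come, the transition state is early. In the calculation, the climb to this saddle point comes out as a barrier in electronic energy above the complex of the two partners at B3LYP-D3(BJ)/def2-SVP in the gas phase that comes to 7.1 kcal/mol. Beside it stands a barrier in electronic energy above the complex of the two partners at ωB97M-V/def2-TZVP//B3LYP-D3(BJ)/def2-SVP in the gas phase that comes to 9.2 kcal/mol. As for the shape of the whole profile, the path has a single stage.

The new bonds can now be placed on the same scale. C1-C5 is half changed at 58% of the stretch of the path in which the bonds change. S8-C6 is half changed at 54% of that stretch.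

A final place to look at lies beyond the saddle point, where the same two pairs of atoms are read again. 98% into the stretch of the path in which the bonds change, the electronic energy at B3LYP-D3(BJ)/def2-SVP in the gas phase stands at 30.8 kcal/mol below the complex of the two partners; C1-C5 is 1.60 Å long (bond order 0.92), S8-C6 is 2.03 Å long (0.91). The point at 98% of that stretch is not the path's end: its energy stands 8.0 kcal/mol above the minimum at the product end of the path. The step has a reaction energy of -38.8 kcal/mol in electronic energy between the minima at the two ends of the path at B3LYP-D3(BJ)/def2-SVP in the gas phase. With the geometries unchanged, a better level, ωB97M-V/def2-TZVP, gives this step a reaction energy of -49.6 kcal/mol.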